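`Cl[C:2]#[N+:9][O-:1].C[C:4](C)=[CH2:3]`

Let us start with the bonds. C2-C3 forms and O1-C4 forms, and these are the two new bonds of the step. On the board we have `Cl[C:2]#[N+:9][O-:1]`, a linear chain in which O1 carries the formal negative charge, N9 the positive one, and C2 bears the chlorine. Beside it stands `C[C:4](C)=[CH2:3]`, where C3 is the methylene end and C4 carries both methyl groups. In the product `C[C:4]1(C)[O:1][N:9]=[C:2](Cl)[CH2:3]1` the chain and the alkene are joined at both ends. C2-N9 is drawn triple on the left and double on the right. C3-C4 drops to a single bond. The formal charges on O1 and N9 are gone in the product as drawn. At the saddle point the reacting atoms O1, N9, C2, C3 and C4 form a ring of five atoms.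

Now we need an energy, and with it a convention, which we write in the corner of the board: barriers are counted from the separated molecules; unless something else is named they are given in electronic energy, in the gas phase, at B3LYP-D3(BJ)/def2-SVP. The saddle point and the minima on both sides were optimised there, and every other level is a single point on those geometries.

What do we want to know? How high is the barrier at the geometry's own level? What do the other levels give for the same saddle point? And by how much does each one differ from the starting value?

We begin at home, where we find a barrier of 3.6 kcal/mol in electronic energy above the separated molecules at B3LYP-D3(BJ)/def2-SVP in the gas phase. Next on the board goes a barrier of 9.4 kcal/mol in electronic energy above the separated molecules at B3LYP/def2-SVP//B3LYP-D3(BJ)/def2-SVP in the gas phase. We then take the next name with its two basis sets, and write down a barrier of 7.2 kcal/mol in electronic energy above the separated molecules at M06-2X/6-31G(d)//B3LYP-D3(BJ)/def2-SVP in the gas phase. With the other basis set, on the same geometries, we obtain a barrier of 8.0 kcal/mol in electronic energy above the separated molecules at M06-2X/6-311+G(d,p)//B3LYP-D3(BJ)/def2-SVP in the gas phase. The remaining pair comes in turn, and here we get a barrier of 10.2 kcal/mol in electronic energy above the separated molecules at ωB97X-D/def2-TZVP//B3LYP-D3(BJ)/def2-SVP in the gas phase. The column closes with a barrier of 8.6 kcal/mol in electronic energy above the separated molecules at ωB97M-V/def2-TZVP//B3LYP-D3(BJ)/def2-SVP in the gas phase.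

With the barriers all written down, we turn to the shifts against the geometry's own level, in the same order. In electronic energy in the gas phase, the change from B3LYP-D3(BJ)/def2-SVP to B3LYP/def2-SVP//B3LYP-D3(BJ)/def2-SVP raises the barrier, counted from the separated molecules, by 5.8 kcal/mol. In electronic energy in the gas phase, the change from B3LYP-D3(BJ)/def2-SVP to M06-2X/6-31G(d)//B3LYP-D3(BJ)/def2-SVP raises the barrier, counted from the separated molecules, by 3.6 kcal/mol. In electronic energy in the gas phase, the change from B3LYP-D3(BJ)/def2-SVP to M06-2X/6-311+G(d,p)//B3LYP-D3(BJ)/def2-SVP raises the barrier, counted from the separated molecules, by 4.4 kcal/mol. In electronic energy in the gas phase, the change from B3LYP-D3(BJ)/def2-SVP to ωB97X-D/def2-TZVP//B3LYP-D3(BJ)/def2-SVP raises the barrier, counted from the separated molecules, by 6.7 kcal/mol. In electronic energy in the gas phase, the change from B3LYP-D3(BJ)/def2-SVP to ωB97M-V/def2-TZVP//B3LYP-D3(BJ)/def2-SVP raises the barrier, counted from the separated molecules, by 5.0 kcal/mol.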